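Here is the reaction as drawn, and you begin with the groups that sit on its reacting atoms: `Cc1ccc([CH2:7][CH2:9][Se@@:6](C)=[O:8])cc1>>Cc1ccc([CH:7]=[CH2:9])cc1.C[Se:6][OH:8]`. The step drawn here, read from left to right, is a selenoxide syn elimination.

What do you see on the left of the arrow? One molecule, with a chain of two carbons between a benzene ring and selenium. C7 is bonded to the ring, to C9 and to two hydrogens, and one of those hydrogens is called H7 here. C9 is a methylene group, bonded to C7 and to Se6. And what does Se6 bear? It bears C9, a methyl group and the oxygen O8, drawn with a double bond, and the drawing gives this selenium a defined configuration. The benzene ring carries a second substituent, a methyl group para to the chain, and that methyl group is bonded to no reacting atom.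

Which bonds change? Read the labels across the arrow. H7 stands on C7 in the reactant and on O8 in the product, so the H7-C7 bond breaks and the H7-O8 bond forms. C9 bears selenium on the left and none on the right, so the C9-Se6 bond breaks. C7-C9 rises to a double bond, and Se6-O8 drops to a single bond. Two bonds break and one forms.

What stands on the right of the arrow? Two molecules. In the alkene `[CH2:9]=[CH:7]c1ccc(C)cc1`, C7 now bears one hydrogen and C9 is a methylene end. In `C[Se:6][OH:8]`, Se6 bears the methyl group and O8, and O8 bears the former H7.

Counted from the reactant at its lowest located minimum; in this class one molecule passes through the saddle point; all at B3LYP-D3(BJ)/def2-SVP in the gas phase, the geometries and harmonic frequencies too. Added here is the change in zero-point energy, the energy that a molecule's vibrations keep even at absolute zero. This reaction's barrier: 19.6 kcal/mol in electronic energy, 15.7 kcal/mol with zero-point energy; the correction is -3.9 kcal/mol. Over 69 counted reactions of the class: a median of -3.6 kcal/mol, -3.9 kcal/mol to -3.3 kcal/mol for four in five. Among these reactions a correction of -3.6 kcal/mol brought the electronic barrier to the one with zero-point energy, within a margin of 0.3 kcal/mol, in at least four cases in five. Here: 19.6 kcal/mol less 3.6 kcal/mol leaves 16.0 kcal/mol, against 15.7 kcal/mol computed: 0.3 kcal/mol apart, inside the margin.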